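The bonds to be made and broken stand in the reaction drawn as `CC[C:3]#[CH:4].C[S:7][OH:1]>>CC/[CH:3]=[CH:4]/[S@@:7](C)=[O:1]`: C3-H1 forms, C4-S7 forms and O1-H1 breaks. The first molecule is a terminal alkyne: C4 is the end carbon of the triple bond and carries one hydrogen, and C3, the inner carbon of that bond, carries an ethyl group. The second molecule is methanesulfenic acid, in which S7 bears a methyl group and is singly bonded to O1, and O1 bears H1. The product is a vinyl sulfoxide, in which C3 now bears the former H1 and C4 now bears S7, C3-C4 is drawn as a double bond of the (E) form, and the sulfur, now a stereogenic centre, is doubly bonded to O1.

For this reaction's class there is a card (the numbers of one class's reactions, counted together), made from 43 reactions that we computed ourselves; as drawn, each is a syn addition of a sulfenic acid to an alkyne over five centres, giving the vinyl sulfoxide; all of them pair a terminal alkyne with methanesulfenic acid or another sulfenic acid; for each the path counted is the one that forms the new stereogenic double bond in the (E) form. From one of the card's reactions to the next the group on the triple bond and the group on the sulfur of a sulfenic acid change; nothing else that is drawn differs among them. The setting: electronic energy, ωB97M-V/def2-TZVP//B3LYP-D3(BJ)/def2-SVP, the gas phase; a barrier is measured from the separated molecules. The card's median barrier is 14.5 kcal/mol, and eight of ten of its barriers lie between 9.9 kcal/mol and 17.8 kcal/mol. As an estimate for a member left out, the median of the others has a mean absolute error of 2.6 kcal/mol; for 42% of the members it lies within two kcal/mol. The other members' median gives this reaction 14.5 kcal/mol. This reaction's own calculation finds a barrier of 16.5 kcal/mol. This barrier lies inside the span in which eight of ten of the card's barriers lie. Estimate and calculation lie 2.0 kcal/mol apart, the estimate too low; on the mean the card errs by 2.6 kcal/mol, so this miss is the smaller. At the saddle point, eight of ten of the card's reactions show C3-H1 at 1.41 Å to 1.57 Å; estimate 1.49 Å, calculation 1.46 Å; eight of ten of the card's reactions show C4-S7 at 2.28 Å to 2.38 Å; estimate 2.33 Å, calculation 2.35 Å; eight of ten of the card's reactions show O1-H1 at 1.09 Å to 1.19 Å; estimate 1.14 Å, calculation 1.16 Å.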